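Two bonds have to break in `COC(=O)[C:2]1=[C:10](C(C)(C)C)[O:6][C:9](=[O:5])[C:7]1=[O:4]>>COC(=O)[C:2]([C:10](C(C)(C)C)=[O:6])=[C:7]=[O:4].[C-:9]#[O+:5]`: O6-C9 and C9-C7. No bond forms between atoms that start apart. The step drawn here, read from left to right, is a loss of carbon monoxide from a furan-2,3-dione to an alpha-oxoketene.

The reactant `COC(=O)[C:2]1=[C:10](C(C)(C)C)[O:6][C:9](=[O:5])[C:7]1=[O:4]` holds a five-membered ring with one oxygen atom. That ring runs from C2 through C10, O6, C9 and C7 back to C2. C2 carries the ester group, C10 carries the tert-butyl group, C7 carries the carbonyl oxygen O4 and C9 carries the carbonyl oxygen O5. The drawn double bond of the ring joins C2 and C10. C9 has exactly three neighbours, O6, C7 and O5, and two of these links are the bonds that break. C9 leaves with O5 as carbon monoxide, `[C-:9]#[O+:5]`, and C9-O5 rises to a triple bond. The other fragment is `COC(=O)[C:2](=[C:7]=[O:4])[C:10](=[O:6])C(C)(C)C`, an open chain that keeps every remaining heavy atom of the ring. In its drawing, O6-C10 rises to a double bond, and C10 becomes a ketone carbon bearing the tert-butyl group. C2-C10 drops to a single bond. C7-C2 rises to a double bond, and C2, C7 and O4 form the ketene unit. The ester group stays on C2. The questions along the path centre on C9, the atom that leaves the ring.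

The energies need a convention. The level is B3LYP-D3(BJ)/def2-SVP in the gas phase and the energies are given in electronic energy, unless something else is named; a barrier is counted from the minimum at the reactant end of the path. Throughout, by bond order is meant the Wiberg bond order in the IAO basis, by charge the IAO charge. The path runs in one stage.

Where does the transition state lie? The transition state comes at 50% of the stretch of the path in which the bonds change. The atom to look at there is C9, with its bonds O6-C9 and C9-C7. 50% into the stretch of the path in which the bonds change, the electronic energy at B3LYP-D3(BJ)/def2-SVP in the gas phase stands at 31.4 kcal/mol above the minimum at the reactant end of the path; O6-C9 is 2.08 Å long (bond order 0.22), C9-C7 is 2.13 Å long (0.32).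

How high is the barrier? The calculation arrives at a barrier in electronic energy above the minimum at the reactant end of the path at B3LYP-D3(BJ)/def2-SVP in the gas phase that comes to 31.4 kcal/mol. Beside it stands a barrier in electronic energy above the minimum at the reactant end of the path at ωB97M-V/def2-TZVP//B3LYP-D3(BJ)/def2-SVP in the gas phase that comes to 30.5 kcal/mol.

How far have the bond changes come at the transition state? Judged by how far the bond changes have come at the transition state, 70% on average (under 40% early, over 60% late), the transition state is late; the per cent of the stretch says where it lies on the way, which is another measure.

The next point to look at again has C9 at its centre, with O6-C9 and C9-C7. 99% into the stretch of the path in which the bonds change, the electronic energy at B3LYP-D3(BJ)/def2-SVP in the gas phase stands at 25.2 kcal/mol above the minimum at the reactant end of the path; O6-C9 is 2.48 Å long (bond order 0.06), C9-C7 is 2.72 Å long (0.04). At 99% of that stretch the path is not yet at its end: the energy there lies 9.4 kcal/mol above the minimum at the product end of the path. The calculation gives a reaction energy of 15.8 kcal/mol in electronic energy between the minima at the two ends of the path at B3LYP-D3(BJ)/def2-SVP in the gas phase.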